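What does the step `C[SiH:7](C)[O:6]/[CH:2]=[CH:1]\[CH:9]=[N:3]\c1ccc(Br)cc1>>C[SiH:7](C)[N:3](c1ccc(Br)cc1)/[CH:9]=[CH:1]\[CH:2]=[O:6]` do to N3-Si7, the bond to be made, and to O6-Si7, the bond to be broken, and what barrier does the calculation give for it?

The step drawn here, read from left to right, is a 1,5-shift of a silyl group from oxygen to nitrogen.

The reactant `C[SiH:7](C)[O:6]/[CH:2]=[CH:1]\[CH:9]=[N:3]\c1ccc(Br)cc1` is an open chain whose backbone runs through five atoms in the sequence O6, C2, C1, C9, N3. At one end, O6 is bonded to C2 and to Si7. Si7 bears two methyl groups and one hydrogen, and these three stay on it through the step. C2 and C1 are joined by a double bond, and each of them carries one hydrogen; O6 on C2 and C9 on C1 stand cis across that bond as drawn. C9 also carries one hydrogen and is joined to N3 by a double bond. This end of the chain is an imine. N3 bears a para-bromophenyl group, which stands trans to C1 across the N3-C9 double bond.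

Across the step, N3-Si7 forms and O6-Si7 breaks. Along the backbone, C2-O6 rises to a double bond, C1-C2 drops to a single bond, C9-C1 rises to a double bond and N3-C9 drops to a single bond. In the product `C[SiH:7](C)[N:3](/[CH:9]=[CH:1]\[CH:2]=[O:6])c1ccc(Br)cc1`, O6 is the oxygen of an aldehyde at C2, and N3 bears Si7, C9 and the para-bromophenyl group. The new double bond C9-C1 has N3 and C2 cis as drawn.

Barriers from the reactant at its lowest located minimum, in electronic energy, in the gas phase, on geometries optimised at B3LYP-D3(BJ)/def2-SVP.

+1.1 kcal/mol: by so much this step's barrier moves from B3LYP-D3(BJ)/def2-SVP, 7.7 kcal/mol, to B3LYP-D3(BJ)/def2-TZVP, 8.8 kcal/mol.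

Of its class 37 steps are computed alike: for them that move has a median of +1.1 kcal/mol, and eight of ten lie between +0.8 kcal/mol and +2.3 kcal/mol: this step lies inside that span.

The barrier at B3LYP-D3(BJ)/def2-SVP with the class's median added came within 1.2 kcal/mol of the barrier at B3LYP-D3(BJ)/def2-TZVP in eight of ten or more of these steps: allow for as much on a next step of the class.

For this step too the sum came within the allowance: 8.8 kcal/mol, 0.0 kcal/mol from its barrier at B3LYP-D3(BJ)/def2-TZVP.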